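`[H]/[N:8]=[C:6](\N)[C:2](=C)[CH:3](C)C`

Question: what does replacing the hydrogen on N8 by a methyl group do to the barrier and to the transition state of this rearrangement?

One bond has to be made, C3-N8, and one has to be broken, C3-C2. The isopropyl carbon C3 is bonded to C2 in the reactant and to N8 in the product. Between the same two pictures C6-C2 rises to a double bond and C6-N8 drops to a single bond. The hydrogen member reads `[H]/[N:8]=[C:6](\N)[C:2](=C)[CH:3](C)C>>C=[C:2]=[C:6](N)[NH:8][CH:3](C)C` and the methyl member reads `C=[C:2](/[C:6](N)=[N:8]/C)[CH:3](C)C>>C=[C:2]=[C:6](N)[N:8](C)[CH:3](C)C`. At the saddle point the reacting atoms C3, C2, C6 and N8 form a ring of four atoms.

The varied group sits on N8, an atom that receives a new bond. Everything else in the two reactants is alike: the amino group on C6, the methylene group on C2, the two methyl groups on C3. Three questions are open. How high is each barrier? How far has each of the two bonds at C3 changed at the saddle point? What is the energy of the product side?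

For the energies a convention is needed: what follows is electronic energy at B3LYP-D3/TZVP in the gas phase wherever nothing else is named, with each barrier counted from the reactant as the data set optimised it on its own. The energies are the RGD1 data set's own, at B3LYP-D3/TZVP; the set assigned each saddle point to its reaction with a trained classifier and reports no path followed from any of them at a DFT level; bond orders and charges are ours, at B3LYP-D3(BJ)/def2-SVP on the data set's geometries. On the barrier, going from the hydrogen member to the methyl member lowers the barrier in electronic energy at B3LYP-D3/TZVP in the gas phase (above the reactant as the data set optimised it on its own) by 3.2 kcal/mol, from 94.9 kcal/mol to 91.7 kcal/mol.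

Now the saddle points. For what is said on the bonds, bond orders are Wiberg bond orders in the IAO basis, at B3LYP-D3(BJ)/def2-SVP on the data set's geometries. The methyl group stands on N8. The bond to ask about next is C3-N8, set against its counterpart C3-C2. The calculation finds that at the transition state of the hydrogen member, C3-C2 is further along than C3-N8. With the methyl group in place, C3-C2 is further along than C3-N8 at the transition state of the methyl member. Setting lengths and shares side by side, the two members are about the same in the C3-N8 distance, the C3-C2 distance, the share of its change in bond order that C3-N8 has made and the share of its change in bond order that C3-C2 has made, all at the transition state. As to position, the transition state is central in both members.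

There remains the product side, where N8 carries the isopropyl group in both members: the reaction energy in electronic energy at B3LYP-D3/TZVP in the gas phase (between the molecules of the two sides, each as the data set optimised it on its own) for the hydrogen member, 28.3 kcal/mol, is lower than that for the methyl member, 29.8 kcal/mol.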